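How far along its path does the saddle point of the step `CC(=O)[C:3]1=[CH:6][C@H:9]2[C:10](=O)[O:8][C@@H:5]1[C:1](c1ccccc1)=[CH:11]2>>O=[C:10]=[O:8].CC(=O)[c:3]1[cH:5][c:1](-c2ccccc2)[cH:11][cH:9][cH:6]1` lie, and where does that stand among the steps of its class?

Two bonds have to break, C9-C10 and C5-O8. The reactant `CC(=O)C1=C[C@@H]2C=C(c3ccccc3)[C@H]1OC2=O` goes over into two molecules, carbon dioxide `O=C=O` and the disubstituted benzene `CC(=O)c1cccc(-c2ccccc2)c1`. The step drawn here, read from left to right, is a retro-Diels-Alder loss of carbon dioxide from the bicyclic adduct of a 2-pyrone and an alkyne.

In the reactant, C5 and C9 are the bridgehead carbons, and three bridges of two atoms each join them. One bridge is C3 and C6, with the double bond C6-C3. The second is C1 and C11, with the double bond C11-C1. The third is O8 and C10, the ester link of the lactone: O8 is bonded to C5, C10 is bonded to C9, and C10 also carries a carbonyl oxygen. Any two of the bridges, with C5 and C9, make a six-membered ring.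

The two breaking bonds are the ones that tie the third bridge to the rest. C9-C10 breaks at its carbon end, and C5-O8 breaks at its oxygen end. C10 and O8 leave as carbon dioxide: O8-C10 rises to a double bond, and the carbonyl oxygen stays on C10. The six carbons that remain, C3, C6, C9, C11, C1 and C5, are already joined in a ring, and the drawing marks no bond that forms between atoms unbonded in the reactant. This ring is the benzene ring of the product. C9-C11, C9-C6, C1-C5 and C5-C3 are drawn single in the reactant and gain double-bond character in that ring. C11-C1 and C6-C3 are drawn double in the reactant and stand as ring bonds of the benzene in the product.

What does the step carry at the reacting atoms? C5 and C9 each carry one hydrogen; they are the two stereocentres of the reactant, and neither is one in the product. Next to C5 stand C1, carrying a phenyl group, and C3, carrying an acetyl group. Next to C9 stand C6 and C11, each with one hydrogen. Both groups stay in place in the product, with C5 as the one ring carbon between them. C6, C9 and C11 complete the ring, each with its hydrogen.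

Energies are electronic, at B3LYP-D3(BJ)/def2-SVP in the gas phase, counted from the minimum at the reactant end of the path; how far a bond has come means the share made of its change in Wiberg bond order between the path's two ends. 14.5 kcal/mol up to the saddle point, -53.4 kcal/mol from end to end of the path. The saddle point has C9-C10 at 1.77 Å (bond order 0.62) and C5-O8 at 1.90 Å (bond order 0.47). There the two breaking bonds have come 39% of their way on the mean; in its class, 372 steps computed alike, the median is 39% and eight of ten lie between 36% and 41%: this step lies inside that span. Of these steps the half with a reaction energy of -53.4 kcal/mol or under has its saddle points at a median of 39%, the other half at 39%: within a point of each other: in this class the two halves do not part; this step is of the more downhill half. Over 167 classes computed alike the classes' saddle points lie at a median of 26% in the most downhill third of the classes, by their median reaction energies (-107.9 kcal/mol to -35.0 kcal/mol), of 39% in the middle third and of 51% in the third at the uphill end (-7.8 kcal/mol to +38.4 kcal/mol); this step's class, at -53.4 kcal/mol, stands in the first third; for related steps textbooks know this direction, the more downhill the earlier the saddle point, as the Hammond postulate. In 0 of every 100 steps of this step's class the bond that stands in C9-C10's place is further along at the saddle point than the one in C5-O8's, in 83 the other way round; in 17 the two are level or no call can be made; in this step C5-O8 is the further along. Within 3 points of the median of this step's class: there lie eight of ten or more of its steps, and so much a next step of the class has to allow for.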